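`COC[C:9]1([C:2](=O)[N:3]=[N+:4]=[N-:1])CC1>>COC[C:9]1([N:3]=[C:2]=O)CC1.[N:4]#[N:1]`

`CC(=O)OC[C:9]1([C:2](=O)[N:3]=[N+:4]=[N-:1])CC1>>CC(=O)OC[C:9]1([N:3]=[C:2]=O)CC1.[N:4]#[N:1]`

As drawn, from left to right, either reaction is a Curtius rearrangement.

One change separates the two structures: the group on C9 is methoxymethyl in the methoxymethyl member and acetoxymethyl in the acetoxymethyl member. In the methoxymethyl member that group is a methylene joined to an oxygen that carries a methyl. In the acetoxymethyl member the methylene and oxygen carry an acetyl, which makes the side chain an ester. Each reactant is a cyclopropane with two substituents on one ring carbon. That ring carbon is C9. One substituent is the changed group, and the other is an acyl azide, where the carbonyl carbon C2 is bonded to the nitrogen chain N3, N4, N1. The changed group sits directly on C9, an atom that gains one bond and loses another. The bond changes are the same for both members: C9-N3 forms, C9-C2 breaks and N3-N4 breaks. C2-N3 rises to a double bond, and N4-N1 to a triple bond. N4 and N1 leave as a nitrogen molecule. The other product is an isocyanate: C9 now carries N3, which is doubly bonded to C2, and C2 keeps its oxygen. The ring stays intact, with the changed group still on C9.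

Each structure is the one optimised at B3LYP-D3(BJ)/def2-SVP, whatever the level of its energy; for either member a barrier is the height above the reactant at its lowest located minimum; no lower barrier is named where the two lie within 1.0 kcal/mol; the barriers are given in electronic energy, in the gas phase.

For the methoxymethyl member the barrier at B3LYP-D3(BJ)/def2-SVP is 41.2 kcal/mol, for the acetoxymethyl member it is 38.7 kcal/mol; the gap is 2.5 kcal/mol, and the lower barrier is the acetoxymethyl member's.

The methoxymethyl member comes to a barrier of 32.3 kcal/mol at ωB97M-V/def2-TZVP, the acetoxymethyl member to one of 31.2 kcal/mol; between the two lies a gap of 1.1 kcal/mol, the acetoxymethyl member being the lower.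

Going from B3LYP-D3(BJ)/def2-SVP to ωB97M-V/def2-TZVP, the barrier of the methoxymethyl member moves by -8.9 kcal/mol, that of the acetoxymethyl member by -7.5 kcal/mol; the gap between the two, counted as the acetoxymethyl member's barrier less the methoxymethyl member's, changes from -2.5 kcal/mol to -1.1 kcal/mol, by 1.4 kcal/mol.

Taking the counted pairs of the class together, 238 pairs of 183 reactions, a single barrier moves by a median of 8.3 kcal/mol, the gap of a pair by a median of 0.2 kcal/mol, signs left aside; eight of ten gaps stay within 0.9 kcal/mol; taken over the 100 pairs whose gap is called at B3LYP-D3(BJ)/def2-SVP: the same order at ωB97M-V/def2-TZVP in 73, the other order in none, too close to call in 27; the class's count takes in this pair too.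

Should a further pair of this class come up, the gap at B3LYP-D3(BJ)/def2-SVP carries over to ωB97M-V/def2-TZVP as it is, within 0.9 kcal/mol in eight cases of ten; against a gap's 0.2 kcal/mol, a barrier's own median move is 8.3 kcal/mol: twice as much or more; the 0.9 kcal/mol comes from the spread of the gaps' moves and says nothing of the error of either level.

Worked on this pair: a move of 1.4 kcal/mol, beyond the allowance of 0.9 kcal/mol; and the order stands: the lower barrier is the acetoxymethyl member's at B3LYP-D3(BJ)/def2-SVP and at ωB97M-V/def2-TZVP.

How often such an estimate holds was counted on some computed cases of the class; for further cases it may hold less often.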